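`CCOc1cc[c:9]([N:3]=[N+:6]=[N-:8])[n:4]c1`

On C9 of the pyridine ring sits an azido group, bound through N3 and running on through N6 to the terminal N8. One ring neighbour of C9 is the ring nitrogen N4, which carries no substituent; the other is a ring carbon bearing hydrogen. The molecule is `CCOc1cc[c:9]([N:3]=[N+:6]=[N-:8])[n:4]c1`. As drawn, N6 carries a positive formal charge and N8 a negative one, and the chain of three nitrogens is written with two double bonds. The pyridine ring is six-membered, with five carbons and one nitrogen. An ethoxy group stands on the ring carbon opposite C9, three ring bonds away from it along either side, and one ring carbon bearing hydrogen separates that position from N4. The oxygen of the ethoxy group is bound directly to the ring.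

In the reaction, the N4-N8 bond forms, joining the terminal nitrogen of the azido group to the ring nitrogen. No bond breaks as drawn, and no atom enters or leaves, so reactant and product are isomers. The product is `CCOc1cc[c:9]2[n:3][n:6][n:8][n:4]2c1`, drawn with no formal charges. C9, N3, N6, N8 and N4 now make up a new ring. This new ring is five-membered, with four nitrogens and one carbon, and it shares an edge with the original six-membered ring. N3 stays bound to C9, and N4 is now bonded to three ring atoms: C9, N8 and the neighbouring ring carbon. Nothing stands on C9 outside the rings. The ethoxy group ends up on the same carbon as before, outside the new ring and one ring carbon away from N4.

For this reaction's class there is a card, counted over 53 reactions that we computed ourselves; as drawn, each is an azide-tetrazole ring closure, and each has a path that joins its two ends; all of them start from a 2-azidopyridine with a group at position 5. A barrier counts from the minimum at the reactant end of the path; all energies are electronic, at ωB97M-V/def2-TZVP//B3LYP-D3(BJ)/def2-SVP in the gas phase. From 19.9 kcal/mol to 20.5 kcal/mol run the middle eight tenths of the card's barriers; the median of all is 20.2 kcal/mol. As an estimate for a member left out, the median of the others has a mean absolute error of 0.2 kcal/mol; for 100% of the members it lies within two kcal/mol. Made without this reaction, the estimate is 20.2 kcal/mol. Its calculated barrier is 20.2 kcal/mol. This barrier lies inside the span in which eight of ten of the card's barriers lie. The estimate came out exactly right, to the tenth; the card's mean error is 0.2 kcal/mol. At the saddle point, for N4-N8 eight of ten of the card's reactions have 1.97 Å to 1.98 Å, the card estimates 1.98 Å, and the calculation gives 1.97 Å. Judged by how far the bond changes have come, the transition state is early.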